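Start with the bonds that form and break, and keep the whole step in view: `[Ni:2]([Br:1])([CH2:6][CH2:3]c1nc2n(c(=O)[nH]c2nc1)C1CCCCC1)<-[C:4]1N(C=CN1c1c(C)cc(C)cc1C)c1c(C)cc(C)cc1C>>[NiH:2]<-1(<-[C:4]2N(c3c(cc(C)cc3C)C)C=CN2c2c(cc(cc2C)C)C)([Br:1])<-[CH2:6]=[CH:3]1c1cnc2[nH]c(n(C3CCCCC3)c2n1)=O`. As the drawing has it, Ni2-H3 forms, and C3-H3 breaks; C3 joins Ni2 as part of the bound alkene. The drawing shows a beta-hydride elimination at nickel. Those are the labels I will track through these notes. Behind energies and geometries stands OrbMol v2, a neural network potential.

Now for what sits on the metal in the starting drawing. In the starting complex Ni2 holds a dimesityl imidazolylidene carbene and bromide. The carbene carbon is C4, and the bromide is Br1. The remaining group on Ni2 is the organic chain, attached through C6. C6 is a methylene carbon bonded to C3, and C3 carries H3 along with a fused ring system. That system is a pyrazine ring fused to a cyclic urea, with a cyclohexyl group on one urea nitrogen and a hydrogen on the other. In the end drawing the carbene, the bromide and the fused ring system all remain in place.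

The drawing leaves some things open, and I want them as questions before I look at any geometry. Does the moving hydrogen already touch the metal at the start? Though it is not drawn, at the start H3 and C3 are already held by Ni2, an agostic contact. What stands across from what on Ni2, and does that arrangement change during the step? At the start C6 stands across Ni2 from C4, at the end the former H3 from Br1, and no rearranged form was computed. Which spin state are we working on? All three points were computed with paired spins, as a singlet.

Now the shape at each point, hydrogen first. How does the contact between the metal and H3 develop along the path? In the first minimum Ni2-H3 is 1.64 Å, at the saddle point 1.44 Å, in the second minimum 1.44 Å. How far along is the departure of H3 from C3 at the start? In the first minimum C3-H3 reads 1.20 Å. And what about that same contact at the saddle? No length is given for C3-H3 at the transition state, where the method is less sure.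

Next come the carbons of the chain. How near is C3 to the metal at the start? In the first minimum Ni2-C3 comes to 2.12 Å. What happens at C6 and along the chain as the alkene takes form? In the first minimum Ni2-C6 is 1.88 Å, at the transition state 2.01 Å. At the transition state C6-C3 measures 1.40 Å; it is 1.49 Å in the first minimum and 1.36 Å in the second minimum.

Do the ligands that stay on the metal respond to the step? Ni2-C4 runs from 1.96 Å in the first minimum to 1.91 Å at the saddle and to 1.87 Å in the second minimum. Ni2-Br1 is 2.37 Å at the saddle, against 2.31 Å in the first minimum and 2.41 Å in the second minimum.

OrbMol v2 approximates ωB97M-V/def2-TZVPD, and a small network trained at that level on similar steps corrected the electronic energies. Now for the energy profile along the step. Gas-phase electronic energy is meant, counted from the first minimum. The path climbs to a saddle point 3.8 kcal/mol above the start. One starting conformer lies behind the barrier. The step ends 1.0 kcal/mol above its start.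

Here are some notes to keep beside the profile. In one direction, forward or back, the barrier lies near the method's error. Electronic energies contain no zero-point energy, and a hydrogen moves in this step. This is a single step of the cycle, from a complex taken as formed.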